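Where along its path does the saddle point of the step `CCOC(=O)[C:9]1=[C:5](C)[CH2:4][S:3](=O)(=O)[CH2:8]1>>CCOC(=O)[C:9]([C:5](C)=[CH2:4])=[CH2:8].O=[S:3]=O` lie, and where does that place it among the steps of its class?

The ester group sits on C9: it is an ethyl ester, joined to the ring through its carbonyl carbon. The methyl group sits on C5, the other end of the ring double bond, and neither of these two alkene carbons carries a hydrogen. C4 and C8 are methylene carbons, each with two hydrogens, and each is bonded to S3. S3 carries two oxygens, each drawn with a double bond, and beyond these it is bonded to the two methylene carbons alone. C4 stands next to C5, which bears the methyl group, and C8 stands next to C9, which bears the ester group. The reactant `CCOC(=O)[C:9]1=[C:5](C)[CH2:4][S:3](=O)(=O)[CH2:8]1` is a ring of five atoms, C9, C5, C4, S3 and C8, and its one ring double bond lies between C9 and C5.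

As drawn, from left to right, this step is a cheletropic loss of sulfur dioxide from a 3-sulfolene to a diene.

Two bonds break: C4-S3 and C8-S3. S3 leaves with both its oxygens as sulfur dioxide, `O=[S:3]=O`, and the ring is gone. One molecule goes in and two come out. The carbon skeleton stays whole: C4, C5, C9 and C8 remain a chain in that order, and this chain is the diene `CCOC(=O)[C:9]([C:5](C)=[CH2:4])=[CH2:8]`. No bond forms between atoms that were apart in the reactant. The three carbon-carbon bonds of the chain all change order. C4-C5 rises to a double bond. C9-C8 rises to a double bond. C5-C9 drops to a single bond. In the diene the two double bonds lie at the ends of the chain, with C4 and C8 as its methylene ends. The methyl group stays on C5 and the ester group stays on C9, and these two carbons are now the inner carbons of the diene. The two breaking bonds differ in what stands next to them: the carbon of C4-S3 is attached to the carbon with the methyl group, and the carbon of C8-S3 is attached to the carbon with the ester group.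

How far a bond has come means the share that it has made of its change in Wiberg bond order between the path's two ends; energies are electronic, at B3LYP-D3(BJ)/def2-SVP, in the gas phase, counted from the minimum at the reactant end of the path. 22.4 kcal/mol is the barrier, +5.0 kcal/mol the reaction energy. The saddle point has C4-S3 at 2.31 Å (bond order 0.34) and C8-S3 at 2.36 Å (bond order 0.32). 58%: so far, on the mean, the two breaking bonds have come at the saddle point; over 408 steps of the class, computed alike, the median is 54%, and the middle eight tenths run from 50% to 58%: this step lies at the upper edge of that span, within a point of its end. Halved at the median of their reaction energies, +1.1 kcal/mol, these steps show a median of 54% at the saddle points of the half with the lower reaction energies and of 55% in the other half: within a point of each other: in this class the two halves do not part; this step is of the half with the higher reaction energies. Its class beside two others computed alike, in the order of their median reaction energies; each gives that median and the median of how far the bonds have come at the saddle points: 165 steps of the kind a Curtius rearrangement: -47.7 kcal/mol, 35%; 2,117 steps of the kind a Claisen-type [3,3]-sigmatropic rearrangement of an allyl vinyl or allyl aryl ether, sulfide or amine: -16.3 kcal/mol, 44%; this step's own class, 408 steps: +1.1 kcal/mol, 54%. A next step of this step's class has 4 points to allow for around the class's median: eight of ten or more of its steps keep within that. With the geometries unchanged, a better level, ωB97M-V/def2-TZVP, gives this step a barrier of 36.1 kcal/mol. For steps of this kind ωB97M-V/def2-TZVP puts the reaction energy about 13 kcal/mol higher than B3LYP-D3(BJ)/def2-SVP does, which would make it about +18 kcal/mol for this step. At ωB97M-V/def2-TZVP the median reaction energy for this step's class would be about +14 kcal/mol in place of +1.1 kcal/mol. At ωB97M-V/def2-TZVP the median reaction energy for the Curtius rearrangement would be about -56 kcal/mol in place of -47.7 kcal/mol.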